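How close can somebody get to the barrier and the transition state of this reaction from the structures alone?

Let us follow a forecaster who faced that very task. It could see the structures, the bonds that change, the level, the medium and what was asked. It could not see a single number of the calculation. So we begin where it began, with the drawing.

The step is `CC(C)(C)[C:8]#[N+:9][CH2-:2].CO[C:4]#[CH:6]>>CO[C:4]1=[CH:6][C:8](C(C)(C)C)=[N:9][CH2:2]1`. The step drawn here, read from left to right, is a 1,3-dipolar cycloaddition of a nitrile ylide to an alkyne. Partner A is `[CH2-:2][N+:9]#[C:8]C(C)(C)C`, which bears C2, C8 and N9, and partner B is `[CH:6]#[C:4]OC`, which bears C4 and C6.

Read the drawing atom by atom. In partner A, a tert-butyl group stands on C8, and C8 is triple-bonded to N9. N9 carries the formal positive charge, and the methylene end C2, bonded to N9, carries the formal negative charge. In partner B, a methoxy group stands on C4, and C6 is the terminal carbon of the triple bond. Two bonds form, C8-C6 and C2-C4. The product is the five-membered ring `COC1=CC(C(C)(C)C)=NC1`.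

Now the reasoning from these structures. The forecaster reasoned that the methoxy group would push electron density onto C6 and leave C4 as the carbon a nucleophile prefers. It reasoned that C2 would be the strongly nucleophilic end of partner A and that C8 would be its electron-poor end, a premise that is probably mistaken, since the more nucleophilic end of such a nitrile ylide is usually the nitrile carbon, here C8. On its own premise, the forecaster judged the pairing of C2 with C4 and of C6 with C8 to be electronically matched. It expected the supposed strong nucleophile at C2 to drive C2-C4 on, so that C8-C6 would stay long at the transition state. The forecaster thought that a very reactive dipole meeting an activated alkyne should have a low electronic barrier. It expected the free-energy barrier to be raised mainly by the entropy lost in bringing two molecules together. The forecaster reasoned that forming two sigma bonds would release enough energy to push the transition state toward the reactant side. It expected an early transition state.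

Now for the calculation, beginning with the geometry of the saddle point. The optimised structure has C8-C6 measuring 2.61 Å at the transition state, and the forecast of 2.65 Å for C8-C6 proved 0.04 Å too long, which counts as a hit. The same structure has C2-C4 measuring 2.41 Å. The forecast of 2.20 Å for C2-C4 proved 0.21 Å too short. For scale, the finished ring has C8-C6 measuring 1.48 Å at the product end of the path and C2-C4 measuring 1.51 Å.

Distances are one measure of progress, and bond orders are another. The bond orders are of Wiberg's kind, in the IAO basis and the charges are IAO charges, at B3LYP-D3(BJ)/def2-SVP. At the saddle point we read a C8-C6 bond order of 0.17 at the transition state and a C2-C4 bond order of 0.19. Counted as progress, C8-C6 has covered 14% of the way to its product bond order, and C2-C4 has covered 19% of the way to its product bond order. The two forming bonds have made 17% of their change in bond order on average. The blind forecast that the transition state would be early holds: this is an early transition state. C2-C4 and C8-C6 are about equally far along at the transition state, with a synchronicity of 0.85 at the transition state. The path has a single stage.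

What happens to the charge and the orbitals of the two molecules? Here we also need a convention for the energies. Energies are given in free energy (harmonic, 1 atm) at ωB97M-V/def2-TZVP//B3LYP-D3(BJ)/def2-SVP in the gas phase and a barrier is counted from the separated molecules, unless something else is named. Looking across the two frontier pairings, the gap from the HOMO of partner A to the LUMO of partner B at B3LYP-D3(BJ)/def2-SVP, 6.6 eV, and the gap from the HOMO of partner B to the LUMO of partner A at B3LYP-D3(BJ)/def2-SVP, 6.5 eV, are about the same. At the saddle point, partner A has given up 0.12 e of charge at the transition state, and partner B has taken up 0.12 e of charge at the transition state.

Next, the energy of the whole step and what it takes to reach the saddle point. Between the two ends of the step the calculation places a reaction energy that comes to -88.3 kcal/mol in free energy (harmonic, 1 atm) between the separate, relaxed molecules of the two sides at ωB97M-V/def2-TZVP//B3LYP-D3(BJ)/def2-SVP in the gas phase. For the climb itself, the 8.6 kcal/mol of electronic energy to distort partner A, the 6.9 kcal/mol of electronic energy to distort partner B and the electronic interaction energy of -10.0 kcal/mol between them add up to the barrier of 5.5 kcal/mol in electronic energy above the separated molecules at B3LYP-D3(BJ)/def2-SVP in the gas phase. The last number is the one the student asked about, a barrier that comes to 19.0 kcal/mol in free energy (harmonic, 1 atm) above the separated molecules at ωB97M-V/def2-TZVP//B3LYP-D3(BJ)/def2-SVP in the gas phase. The blind forecast of 20.0 kcal/mol for the barrier in free energy (harmonic, 1 atm) above the separated molecules at ωB97M-V/def2-TZVP//B3LYP-D3(BJ)/def2-SVP in the gas phase proved 1.0 kcal/mol too high, which counts as a hit.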